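In `CC(=O)c1ccc(/[N:2]=[C:4](\C)[O:1][C:8](C)=O)cc1>>CC(=O)c1ccc([N:2]([C:8](C)=O)[C:4](C)=[O:1])cc1`, the nitrogen N2 bears a benzene ring, and the position para to N2 on that ring holds an acetyl group. N2 is tied by a double bond to C4, whose other two neighbours are a methyl group and O1. O1 is singly bonded to both C4 and C8. C8 is a carbonyl carbon with a methyl group and a doubly bonded oxygen of its own: the group on O1 is an acetyl group. The step drawn here, read from left to right, is a Mumm rearrangement. The reactant `C[C:8](=O)[O:1]/[C:4](C)=[N:2]/c1ccc(C(C)=O)cc1` is a single molecule holding an open chain of four atoms, C8, O1, C4 and N2, with C8 and N2 at the two ends of the chain and O1 and C4 between them. Reactant and product have the same atoms and are isomers. Between the two structures, the acetyl group leaves O1 and arrives at N2: the N2-C8 bond forms and the O1-C8 bond breaks. In the same step C4-O1 rises to a double bond and C4-N2 drops to a single bond. In the product `CC(=O)c1ccc([N:2]([C:8](C)=O)[C:4](C)=[O:1])cc1`, N2 bears three single bonds, to the benzene ring, to C4 and to C8, and O1 is the carbonyl oxygen of C4, with two acetyl groups now on one nitrogen. The two barriers are taken from the reactant at its lowest located minimum; one level serves throughout, B3LYP-D3(BJ)/def2-SVP in the gas phase, for geometries and harmonic frequencies too; in this class one molecule passes through the saddle point. No vibration is ever at rest; what all of them keep at absolute zero is the zero-point energy, and its change enters the barrier. This step has an electronic barrier of 17.8 kcal/mol; with zero-point energy it stands at 17.2 kcal/mol: a correction of -0.6 kcal/mol. Counted over 155 of the class's steps, the correction has a median of -0.8 kcal/mol; the middle four fifths reach from -1.1 kcal/mol to -0.6 kcal/mol; the step told here lies at the upper end of that range. For a further step of the class: its electronic barrier less 0.8 kcal/mol, margin 0.3 kcal/mol: enough in at least four of five counted steps. Tried on this step: 17.8 kcal/mol with 0.8 kcal/mol taken off comes to 17.0 kcal/mol; the calculation gives 17.2 kcal/mol: 0.2 kcal/mol off, inside the margin.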